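What can be trusted before any number appears? The drawing itself: `Br[C:2]([CH:8]=[CH2:3])=[CH2:9].N#Cc1ccc(C[CH:4]=[O:7])cc1>>N#Cc1ccc(C[C@H:4]2[CH2:9][C:2](Br)=[CH:8][CH2:3][O:7]2)cc1`. Bromine stands on C2, the inner carbon between C8 and C9, and C9 and C3 are the two methylene ends of the chain. C4 is the carbonyl carbon, double-bonded to O7, and it carries a methylene group linked to a benzene ring that bears the cyano group. Two bonds form, C9-C4 and C3-O7, and the product holds a ring of six atoms: C2, C8, C3, O7, C4 and C9. C2-C8 rises to a double bond, while C9-C2, C8-C3 and C4-O7 each drop to a single bond. As drawn, from left to right, this step is a hetero-Diels-Alder reaction of a diene with a heterodienophile. At the transition state the reacting atoms form a ring of six atoms, and the shape is exo.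

How high is that saddle point? The question is incomplete until two more are asked: high in which kind of energy, and counted from where? Here the level is ωB97M-V/def2-TZVP//B3LYP-D3(BJ)/def2-SVP in the gas phase, energies are told in electronic energy and a barrier is measured from the separated molecules, save where something else is named. On that convention the calculation finds a 23.1 kcal/mol barrier at ωB97M-V/def2-TZVP//B3LYP-D3(BJ)/def2-SVP in the gas phase, in electronic energy, above the separated molecules.

What has to be added to the bare electronic energy? Zero-point energy comes first, and with it the step has a 25.3 kcal/mol barrier at ωB97M-V/def2-TZVP//B3LYP-D3(BJ)/def2-SVP in the gas phase, in electronic energy with zero-point energy, above the separated molecules. The enthalpy of activation is the heat taken up at constant pressure in going from the starting point to the transition state. For this step the computed figure is a 24.4 kcal/mol barrier at ωB97M-V/def2-TZVP//B3LYP-D3(BJ)/def2-SVP in the gas phase, in enthalpy, above the separated molecules. And free energy? The step then faces a 39.0 kcal/mol barrier at ωB97M-V/def2-TZVP//B3LYP-D3(BJ)/def2-SVP in the gas phase, in free energy (harmonic, 1 atm), above the separated molecules. A sceptic asks next about the low modes, and their treatment yields a 40.0 kcal/mol barrier at ωB97M-V/def2-TZVP//B3LYP-D3(BJ)/def2-SVP in the gas phase, in free energy (low modes after Grimme, 1 atm), above the separated molecules. The standard state is one more choice, and its two entries are a 37.1 kcal/mol barrier at ωB97M-V/def2-TZVP//B3LYP-D3(BJ)/def2-SVP in the gas phase, in free energy (harmonic, 1 M), above the separated molecules and a 38.1 kcal/mol barrier at ωB97M-V/def2-TZVP//B3LYP-D3(BJ)/def2-SVP in the gas phase, in free energy (low modes after Grimme, 1 M), above the separated molecules.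

Where else can the count begin? The calculation places the saddle point at a 28.2 kcal/mol barrier at ωB97M-V/def2-TZVP//B3LYP-D3(BJ)/def2-SVP in the gas phase, in electronic energy, above the complex of the two partners. The same starting point also carries a 32.4 kcal/mol barrier at ωB97M-V/def2-TZVP//B3LYP-D3(BJ)/def2-SVP in the gas phase, in free energy (harmonic, 1 atm), above the complex of the two partners. How far apart do the two zeros lie on the geometry level? Counted from the complex of the two partners the barrier in electronic energy at B3LYP-D3(BJ)/def2-SVP in the gas phase is 7.2 kcal/mol higher than counted from the separated molecules. The depth of the complex is no sharp number here: in a double-zeta basis close partners borrow each other's basis functions, and that lowers both the complex and the transition state by a few kcal/mol against the separated molecules.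

Where does the step lead? The step has a reaction energy of -25.3 kcal/mol at ωB97M-V/def2-TZVP//B3LYP-D3(BJ)/def2-SVP in the gas phase, in electronic energy, between the minima at the two ends of the path. The path also shows a reaction energy of -23.2 kcal/mol at B3LYP-D3(BJ)/def2-SVP in the gas phase, in electronic energy, between the minima at the two ends of the path.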